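`Clc1cccc([C:5]#[N+:8][O-:4])c1.O=C[C:6](Cl)=[CH2:3]`

Five atoms carry the bond changes at the saddle point: C5, N8 and O4 of the nitrile oxide `Clc1cccc([C:5]#[N+:8][O-:4])c1`, and C6 and C3 of the alkene `O=C[C:6](Cl)=[CH2:3]`. In the nitrile oxide, C5 bears the chlorophenyl ring and is drawn with a triple bond to the positively charged N8, which holds the negatively charged O4. In the alkene, C6 carries a chlorine atom and the aldehyde group, while C3 is a methylene end. The product `O=C[C@:6]1(Cl)[C:5](c2cccc(Cl)c2)=[N:8][O:4][CH2:3]1` shows what must happen. Two bonds form: C5-C6 is a new bond, and O4-C3 is a new bond as well. C5-N8 drops to a double bond, and C6-C3 drops to a single bond. C6 ends as a stereocentre bonded to chlorine, the aldehyde carbon, C5 and C3. The transition state located for this step is the one with the aldehyde carbonyl group s-cis to the reacting C6-C3 double bond, and its geometry, like those of the minima on both sides, was optimised at B3LYP-D3(BJ)/def2-SVP in the gas phase.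

How high is the barrier, and how does its value depend on the level chosen for the energy? One convention applies throughout: unless something else is named, an energy here is an electronic energy at B3LYP-D3(BJ)/def2-SVP in the gas phase, and a barrier is counted from the separated molecules. Every other level enters as a single point on these structures.

The shifts are taken with the parent functional and its other basis sets at the head of the list. In electronic energy in the gas phase, the change from B3LYP-D3(BJ)/def2-SVP to B3LYP-D3(BJ)/6-31G(d)//B3LYP-D3(BJ)/def2-SVP lowers the barrier, counted from the separated molecules, by 1.5 kcal/mol. With the triple-zeta basis, in electronic energy in the gas phase, the change from B3LYP-D3(BJ)/def2-SVP to B3LYP-D3(BJ)/def2-TZVP//B3LYP-D3(BJ)/def2-SVP raises the barrier, counted from the separated molecules, by 2.9 kcal/mol. Next comes a different hybrid with that triple-zeta basis: in electronic energy in the gas phase, the change from B3LYP-D3(BJ)/def2-SVP to PBE0-D3(BJ)/def2-TZVP//B3LYP-D3(BJ)/def2-SVP raises the barrier, counted from the separated molecules, by 2.4 kcal/mol. Two levels of a third family remain. In electronic energy in the gas phase, the change from B3LYP-D3(BJ)/def2-SVP to M06-2X/6-31G(d)//B3LYP-D3(BJ)/def2-SVP raises the barrier, counted from the separated molecules, by 3.2 kcal/mol. In electronic energy in the gas phase, the change from B3LYP-D3(BJ)/def2-SVP to M06-2X/6-311+G(d,p)//B3LYP-D3(BJ)/def2-SVP raises the barrier, counted from the separated molecules, by 4.1 kcal/mol.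

What, then, are the barriers themselves? The calculation finds that, keeping the structures of the saddle point and of the minima on both sides as B3LYP-D3(BJ)/def2-SVP gave them, the barrier in electronic energy above the separated molecules in the gas phase is 7.6 kcal/mol at B3LYP-D3(BJ)/def2-SVP, 6.1 kcal/mol at B3LYP-D3(BJ)/6-31G(d), 10.5 kcal/mol at B3LYP-D3(BJ)/def2-TZVP, 11.8 kcal/mol at M06-2X/6-311+G(d,p), 10.9 kcal/mol at M06-2X/6-31G(d) and 10.1 kcal/mol at PBE0-D3(BJ)/def2-TZVP.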